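`c1(OC(c2c(OC[CH:9]=[CH2:6])[c:8]c(Cl)cc2)=O)cc(cnc1)Cl`

What does it cost to join C6 to C8? I start with the drawing: `c1(OC(c2c(OC[CH:9]=[CH2:6])[c:8]c(Cl)cc2)=O)cc(cnc1)Cl>>Clc1ccc(C(Oc2cc(Cl)cnc2)=O)c2OC[CH:9][CH2:6][c:8]12`. In kind, the step is a six-membered ring closure by an aryl radical onto an allyl group.

I read the reactant atom by atom. C8 is a ring carbon with no hydrogen, and it carries the unpaired electron. On one side of C8 sits the ring carbon with chlorine. On the other side sits the ring carbon with the ether oxygen. That oxygen holds a methylene group, then C9, then the terminal C6. C6 and C9 share the double bond. Further round the ring, next to the oxygen-bearing carbon, stands the ester group, and its oxygen carries a second ring with one nitrogen and one chlorine.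

Now the bonds. C6-C8 forms. C6-C9 drops to a single bond. In the product the unpaired electron sits on C9.

Two questions come next. How far apart are C6 and C8 at the transition state? Has the double bond between C6 and C9 stretched there?

I look at the saddle point and find C6-C8 measuring 2.34 Å at the saddle point. Next to it stands C6-C9 measuring 1.34 Å at the saddle. For comparison I take the reactant, with C6-C9 measuring 1.32 Å at the reactant end. I turn to the product, which has C6-C8 of length 1.51 Å at the path's end and C6-C9 measuring 1.48 Å at the product end.

Now the price. For the energies, the zero is the minimum at the start of the path, in gas-phase free energy (298 K, 1 atm, low modes treated after Grimme). The neural network potential OrbMol v2 yielded both energies and geometries. Joining C6 to C8 costs a barrier of 6.1 kcal/mol. The path started from one initial conformer.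

One question remains: where does the step land? The step comes out with a reaction energy of -38.8 kcal/mol, between the two end minima. The potential mimics ωB97M-V in def2-TZVPD.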